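What do I have? The azide `C=CC[N:2]=[N+:9]=[N-:7]` is a chain of three nitrogens. N2 carries the allyl group, N9 sits in the middle and N7 is the terminal atom. The alkyne `C[C:5]#[C:8]Br` has a carbon-carbon triple bond between C5 and C8. C5 bears the methyl group and C8 bears the bromine. Neither molecule has a ring. Each nitrogen end must reach one alkyne carbon, and a ring of five atoms then closes from N2, N9, N7, C5 and C8.

I see two ways to pair these ends. One is the bromo-bearing carbon at terminal nitrogen path: `C=CC[N:2]=[N+:9]=[N-:7].C[C:5]#[C:8]Br>>C=CC[n:2]1[n:9][n:7][c:8](Br)[c:5]1C`. Here N2-C5 forms and N7-C8 forms. The product is `C=CC[n:2]1[n:9][n:7][c:8](Br)[c:5]1C`, with the methyl group on the ring carbon beside the allyl-bearing nitrogen and the bromine on the ring carbon beside N7. The other is the bromo-bearing carbon at substituted nitrogen path: `C=CC[N:2]=[N+:9]=[N-:7].C[C:5]#[C:8]Br>>C=CC[n:2]1[n:9][n:7][c:5](C)[c:8]1Br`. Here N2-C8 forms and N7-C5 forms. The product is `C=CC[n:2]1[n:9][n:7][c:5](C)[c:8]1Br`, with the bromine beside the allyl-bearing nitrogen and the methyl group beside N7. Both paths make two new bonds from the same atoms. Only the pairing differs.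

Which pairing would come with the lower barrier? The forecaster mistook N7 for the nucleophilic end of the azide and N2 for the electron-poor end, though in an azide the substituted nitrogen is the nucleophilic end and the terminal nitrogen the electrophilic one. It reasoned that the bromine would pull electron density out of the triple bond and make C8 the more electrophilic carbon. It thought that the methyl group would act as a mild donor and leave C5 the more electron-rich carbon, a ranking that is probably mistaken, as a methyl group pushes π density toward the far carbon, C8. From its premises, the forecaster argued that N7 should pair with C8 and N2 with C5. The forecaster expected that the bromo-bearing carbon at terminal nitrogen path would have the lower barrier.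

The level is ωB97M-V/def2-TZVP//B3LYP-D3(BJ)/def2-SVP in the gas phase and the energies are given in electronic energy, unless something else is named; a barrier is counted from the separated molecules. For the two barriers, the blind forecast that the bromo-bearing carbon at terminal nitrogen path would have the lower barrier does not hold: the barrier in electronic energy above the separated molecules at ωB97M-V/def2-TZVP//B3LYP-D3(BJ)/def2-SVP in the gas phase on the bromo-bearing carbon at substituted nitrogen path, 20.2 kcal/mol, and that on the bromo-bearing carbon at terminal nitrogen path, 20.6 kcal/mol, are about the same.

Next I want the geometry of each saddle point. The bond orders are of Wiberg's kind, in the IAO basis, at B3LYP-D3(BJ)/def2-SVP. I begin with the bromo-bearing carbon at terminal nitrogen path, where N7 meets C8. N2-C5 at the transition state of the bromo-bearing carbon at terminal nitrogen path, 2.22 Å, and N7-C8, 2.21 Å, are about the same. How far have these two bonds come? N2-C5 has made 20% of its change in bond order at the transition state of the bromo-bearing carbon at terminal nitrogen path, and N7-C8 has made 21% of its change in bond order. Does one bond run ahead of the other? At the transition state of the bromo-bearing carbon at terminal nitrogen path, N7-C8 and N2-C5 are about equally far along.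

Now the bromo-bearing carbon at substituted nitrogen path, where N2 meets C8. N7-C5 at the transition state of the bromo-bearing carbon at substituted nitrogen path, 2.25 Å, is longer than N2-C8, 2.18 Å. I ask the same questions of this pair of bonds. N2-C8 has made 22% of its change in bond order at the transition state of the bromo-bearing carbon at substituted nitrogen path, and N7-C5 has made 20% of its change in bond order. At the transition state of the bromo-bearing carbon at substituted nitrogen path, N2-C8 and N7-C5 are about equally far along. Where do the two saddle points stand along their paths? The transition state is early in both paths.

Back to the two barriers. The barrier in electronic energy above the separated molecules at ωB97M-V/def2-TZVP//B3LYP-D3(BJ)/def2-SVP in the gas phase of the bromo-bearing carbon at terminal nitrogen path and that of the bromo-bearing carbon at substituted nitrogen path lie 0.4 kcal/mol apart, which counts as about the same. I commit to the plain reading of that gap: the bromo-bearing carbon at substituted nitrogen path and the bromo-bearing carbon at terminal nitrogen path lie too close to name a winner. One more pair of barriers remains, from the method that made the geometries. The barrier in electronic energy above the separated molecules at B3LYP-D3(BJ)/def2-SVP in the gas phase on the bromo-bearing carbon at substituted nitrogen path, 14.3 kcal/mol, and that on the bromo-bearing carbon at terminal nitrogen path, 15.1 kcal/mol, are about the same. Last I ask for the reaction energy of each path. The reaction energy in electronic energy between the separate, relaxed molecules of the two sides at ωB97M-V/def2-TZVP//B3LYP-D3(BJ)/def2-SVP in the gas phase on the bromo-bearing carbon at terminal nitrogen path, -78.9 kcal/mol, is lower than that on the bromo-bearing carbon at substituted nitrogen path, -77.4 kcal/mol.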